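`C[C:7](=[CH2:4])[C:6](F)=[CH2:2].COC(=O)[CH:8]=[O:5]>>COC(=O)[C@@H:8]1[CH2:4][C:7](C)=[C:6](F)[CH2:2][O:5]1`

`C[C:7](=[CH2:4])[C:6](F)=[CH2:2].C[CH:8]=[O:5]>>C[C:7]1=[C:6](F)[CH2:2][O:5][C@H:8](C)[CH2:4]1`

The two reactions drawn here belong to one class: read from left to right, each is a hetero-Diels-Alder reaction of a diene with a heterodienophile.

The single change between the two structures is the group on C8: a methoxycarbonyl group in the methoxycarbonyl member, a methyl group in the methyl member. The diene is the same molecule in both reactions, a four-carbon chain running C4, C7, C6, C2, with double bonds C4-C7 and C6-C2, a methyl group on C7 and a fluorine atom on C6. The heterodienophile is an aldehyde in each case, methyl glyoxylate in the methoxycarbonyl member and acetaldehyde in the methyl member, with its double bond between C8 and O5 and a hydrogen atom on C8. In both reactions two bonds form, C4-C8 and C2-O5. C8-O5, C4-C7 and C6-C2 each drop to a single bond, and C7-C6 rises to a double bond. The varied group thus sits directly on C8, an atom that gains a bond. Each product is a six-membered ring of O5, C2, C6, C7, C4 and C8, with fluorine on C6 and methyl on C7. In the ring, C8 stands between O5 and C4 and keeps its hydrogen atom and the varied group.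

Both members' barriers are counted from the separated molecules; electronic energy and the level B3LYP-D3(BJ)/def2-SVP apply to every barrier here; gaps of 1.0 kcal/mol or less are left uncalled; the energies in both media rest on the geometries optimised in the gas phase.

In the gas phase the calculation gives 12.8 kcal/mol for the methoxycarbonyl member and 23.1 kcal/mol for the methyl member: the methoxycarbonyl member has the lower barrier, by 10.3 kcal/mol.

For the methoxycarbonyl member the barrier in a conductor-like polarizable continuum model of toluene is 12.5 kcal/mol, for the methyl member it is 23.6 kcal/mol: the methoxycarbonyl member has the lower barrier, by 11.1 kcal/mol.

From the gas phase to the conductor-like model of toluene the methoxycarbonyl member's barrier moves by -0.3 kcal/mol and the methyl member's by +0.5 kcal/mol; the methyl member's barrier less the methoxycarbonyl member's makes a gap of +10.3 kcal/mol before the change and of +11.1 kcal/mol after, a move of 0.8 kcal/mol.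

With 507 pairs of 515 reactions of this class counted, the sizes of the moves have these medians: 0.5 kcal/mol for a barrier, 0.3 kcal/mol for a gap; for eight of ten gaps the move is 0.7 kcal/mol or less; among the 355 pairs with a called gap in the gas phase the order is the same in the conductor-like model of toluene for 337, the other way round for none and too close to call for 18; the count takes in this pair too.

For a further pair of this class, the gap in the gas phase carries over to the conductor-like model of toluene as it is, within 0.7 kcal/mol in eight cases of ten; the barriers themselves move somewhat further: 0.5 kcal/mol in the median against 0.3 kcal/mol, less than twice as far; the 0.7 kcal/mol comes from the spread of the gaps' moves and says nothing of the error of the continuum model.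

The gap of this pair moves by 0.8 kcal/mol, which lies beyond the 0.7 kcal/mol that covers eight cases of ten; the order of the two holds, with the methoxycarbonyl member the lower in the gas phase as in the conductor-like model of toluene.

How often such an estimate holds was counted on some computed cases of the class; for further cases it may hold less often.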